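Exam question: trace the step `C=C/[CH:8]=[N+:5](/C)[O-:3].C/[CH:2]=[N:1]/C>>C=C[C@H:8]1[N:5](C)[O:3][N:1](C)[C@@H:2]1C` from the reactant end of its path to the product end, and say where its transition state lies and how high it stands.

Answer: In `C=C/[CH:8]=[N+:5](/C)[O-:3]`, C8 carries a vinyl group and one hydrogen and is double-bonded to N5. N5 carries a methyl group and O3, with the formal positive charge on N5 and the formal negative charge on O3. In `C/[CH:2]=[N:1]/C`, C2 carries a methyl group and one hydrogen and is double-bonded to N1, and N1 carries a methyl group of its own. Two bonds form, C8-C2 and O3-N1. C8-N5 drops to a single bond, and so does C2-N1. The bond N5-O3 is drawn single on both sides. The atoms C8, N5, O3, N1 and C2 close a ring of five atoms in `C=C[C@@H:8]1[C@@H:2](C)[N:1](C)[O:3][N:5]1C`, and the formal charges are gone there. The vinyl group stays on C8, and the methyl groups stay on N5, N1 and C2.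

The step drawn here, read from left to right, is a 1,3-dipolar cycloaddition of a nitrone to an imine. This way round is computed here as a rival to the other one; whether partners of these two kinds take it in an experiment is not said here.

At the transition state the reacting atoms form a ring of five atoms, and it is endo: the methyl group on C2 points to the side of N5. For the energies, what follows is electronic energy at B3LYP-D3(BJ)/def2-SVP in the gas phase wherever nothing else is named, with each barrier counted from the complex of the two partners. For the bonds, bond orders are Wiberg bond orders in the IAO basis.

Take C8 with C2 and O3 with N1: at 4% of the stretch of the path in which the bonds change the electronic energy at B3LYP-D3(BJ)/def2-SVP in the gas phase is 13.6 kcal/mol above the complex of the two partners, with C8-C2 at 2.56 Å (bond order 0.06), O3-N1 at 2.46 Å (0.05).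

Where on the path does the transition state lie? The transition state comes at 55% of the stretch of the path in which the bonds change. How far have the bond changes come there? Judged by how far the bond changes have come at the transition state, 52% on average (under 40% early, over 60% late), the transition state is central; the per cent of the stretch says where it lies on the way, which is another measure. Along the path the bonds change in one stage. How high does the transition state stand? The calculation gives a barrier of 34.1 kcal/mol in electronic energy above the complex of the two partners at B3LYP-D3(BJ)/def2-SVP in the gas phase. Beside it stands a barrier of 35.5 kcal/mol in electronic energy above the complex of the two partners at ωB97M-V/def2-TZVP//B3LYP-D3(BJ)/def2-SVP in the gas phase.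

The bonds to look at again are C8-C2 and O3-N1: at 75% of the stretch of the path in which the bonds change the electronic energy at B3LYP-D3(BJ)/def2-SVP in the gas phase is 30.5 kcal/mol above the complex of the two partners, with C8-C2 at 1.66 Å (bond order 0.83), O3-N1 at 1.89 Å (0.60).

The point at 75% of that stretch is not the path's end: its energy stands 10.4 kcal/mol above the minimum at the product end of the path. The step has a reaction energy in electronic energy between the minima at the two ends of the path at B3LYP-D3(BJ)/def2-SVP in the gas phase that comes to 20.1 kcal/mol. This step's reaction energy is better taken from ωB97M-V/def2-TZVP, which on the same geometries gives +10.6 kcal/mol.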